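Question: for the step `C/[CH:1]=[C:9](\N)[CH3:3].N[N:2]=[CH2:5]>>C[CH:1]([CH2:5][NH:2]N)[C:9](N)=[CH2:3]`, how high is the barrier at each of the levels applied to it, and by how much does the number differ from that of the geometry's own level?

Answer. Read the structures as drawn. In `C/[CH:1]=[C:9](\N)[CH3:3]`, C1 carries a methyl group and one hydrogen and is doubly bonded to C9. C9 bears an amino group and the methyl carbon C3, and H3 is one of the hydrogens on C3. In `N[N:2]=[CH2:5]`, C5 is an unsubstituted methylene end, doubly bonded to N2, and N2 carries an amino group. In the product `C[CH:1]([CH2:5][NH:2]N)[C:9](N)=[CH2:3]`, C1 is joined to C5, and the former H3 sits on N2. Two bonds form, C1-C5 and H3-N2, and one breaks, C3-H3. C9-C1 drops to a single bond, C3-C9 rises to a double bond, and C5-N2 drops to a single bond. At the saddle point the reacting atoms C1, C5, N2, H3, C3 and C9 form a ring of six atoms.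

The saddle point and the minima on both sides of it were optimised at B3LYP-D3(BJ)/def2-SVP in the gas phase; every other level is a single point on those geometries. An energy needs its convention: barriers are counted from the separated molecules; unless something else is named they are given in electronic energy, in the gas phase, at B3LYP-D3(BJ)/def2-SVP.

What does each change of level do to the barrier, and what does the dispersion term contribute?

The dispersion term comes first, within the geometry's own level: at B3LYP-D3(BJ)/def2-SVP, in electronic energy, the D3(BJ) dispersion term lowers the barrier, counted from the separated molecules, by 6.6 kcal/mol. Next comes the change to another level with another basis set: going from B3LYP-D3(BJ)/def2-SVP to M06-2X/def2-TZVP//B3LYP-D3(BJ)/def2-SVP, in electronic energy in the gas phase, raises the barrier, counted from the separated molecules, by 5.8 kcal/mol. For the remaining level, going from B3LYP-D3(BJ)/def2-SVP to ωB97M-V/def2-TZVP//B3LYP-D3(BJ)/def2-SVP, in electronic energy in the gas phase, raises the barrier, counted from the separated molecules, by 6.3 kcal/mol.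

How high, then, are the barriers themselves? Taken in the same order of levels, on the geometries optimised at B3LYP-D3(BJ)/def2-SVP, the saddle point's and those of the minima on both sides, the barrier in electronic energy above the separated molecules in the gas phase comes to 23.9 kcal/mol at B3LYP-D3(BJ)/def2-SVP, 30.6 kcal/mol at B3LYP/def2-SVP, 29.7 kcal/mol at M06-2X/def2-TZVP and 30.3 kcal/mol at ωB97M-V/def2-TZVP.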